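The question is what barrier and what transition state belong to the step `CCC[C:4](=[O:3])/[CH:6]=[C:7](/C)[O:2][CH:5]=O>>CCC/[C:4]([O:3][CH:5]=O)=[CH:6]/[C:7](C)=[O:2]`.

The forecaster thought of this step as a formyl group on C5 migrating from the enol oxygen O2 to the ketone oxygen O3 across the conjugated backbone. As drawn, from left to right, this step is a 1,5-shift of an acyl group between the two oxygens of an enol ester of a 1,3-dicarbonyl compound.

As drawn, C5 is bonded to O2 in the reactant and to O3 in the product. O3 sits on C4, O2 sits on C7, and C6 lies between C4 and C7. C4 carries a propyl group and C7 a methyl group. C5 carries a hydrogen and a doubly bonded oxygen on both sides of the arrow. The O3-C5 bond forms and the O2-C5 bond breaks. C4-C6 and C7-O2 each rise to a double bond, while O3-C4 and C6-C7 each drop to a single bond.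

The forecaster pictured C5 bound to both oxygens at once in a cyclic arrangement. It reasoned that the double bonds of the backbone would simply relocate. The forecaster judged the two ends of the backbone to be nearly equivalent. It reasoned that a propyl group and a methyl group would act as ordinary alkyls with similar electronic effect. With so little to tell the ends apart, the step should be close to thermoneutral. The forecaster expected the forming and breaking carbon-oxygen bonds to be stretched to roughly similar lengths. The bond to O2 was expected to be marginally longer than the bond to O3. The forecaster reasoned that migration would be slightly favoured toward the ketone end with the smaller alkyl group on the resulting carbonyl carbon. The forecaster argued that the cost of the step would lie in distorting the planar ester into a tetrahedral carbon. It thought that the ring would have to stay nearly planar and conjugated during that distortion. The forecaster judged that this cost would fix the height of the barrier. The forecaster concluded from the near balance of the two ends that the transition state would be central.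

The calculation locates a transition state with a single imaginary frequency of 339i cm-1. Along the path the bonds change in one stage.

On energies, unless something else is named, an energy here is an electronic energy at B3LYP-D3(BJ)/def2-TZVP on geometries from B3LYP-D3(BJ)/def2-SVP in the gas phase, and a barrier is counted from the minimum at the reactant end of the path. The step comes with a 1.0 kcal/mol reaction energy in electronic energy between the minima at the two ends of the path at B3LYP-D3(BJ)/def2-TZVP//B3LYP-D3(BJ)/def2-SVP in the gas phase. The climb comes out as a barrier in electronic energy above the minimum at the reactant end of the path at B3LYP-D3(BJ)/def2-TZVP//B3LYP-D3(BJ)/def2-SVP in the gas phase that comes to 10.3 kcal/mol. The blind forecast of 27.0 kcal/mol for the barrier in electronic energy above the minimum at the reactant end of the path at B3LYP-D3(BJ)/def2-TZVP//B3LYP-D3(BJ)/def2-SVP in the gas phase lies 16.7 kcal/mol over the calculated value.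

The geometry at C5 is the next question, taking the bond to O2 and then the bond to O3. The reactant holds O2-C5 at 1.36 Å at the reactant end of the path, and the optimised structure of the transition state has O2-C5 at 1.67 Å at the transition state. The forecast of 1.92 Å for O2-C5 is 0.25 Å longer than the calculated value. The product holds O3-C5 at 1.37 Å at the product end of the path, and the computed transition state has O3-C5 at 1.66 Å at the transition state. The forecast of 1.88 Å for O3-C5 is 0.22 Å longer than the calculated value.

The charges are IAO charges and the bond orders are of Wiberg's kind, in the IAO basis, at B3LYP-D3(BJ)/def2-SVP. The three atoms at the centre of the shift are O3, O2 and C5. The oxygen that receives the group shows a charge of -0.42 e on O3 at the reactant end of the path and a charge of -0.36 e on O3 at the transition state. The oxygen that releases it shows a charge of -0.31 e on O2 at the reactant end of the path and a charge of -0.37 e on O2 at the transition state. The carbon between them shows a charge of 0.42 e on C5 at the reactant end of the path and a charge of 0.42 e on C5 at the transition state.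

The bonds at C5 show O3-C5 with a bond order of 0.55 and O2-C5 with a bond order of 0.54. In the backbone stand C4-C6 with a bond order of 1.36 and C7-O2 with a bond order of 1.37. The remaining two backbone bonds show O3-C4 with a bond order of 1.37 and C6-C7 with a bond order of 1.37. O3-C5 stands at 54% of its change in bond order, and O2-C5 stands at 48% of its change in bond order. The two forming and breaking bonds have made 51% of their change in bond order on average, with a synchronicity of 0.94 at the transition state. The blind forecast that the transition state would be central holds: this is a central transition state.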